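Look at the reactant `NC(=O)[N+:5](O)([O-:8])[CH2:9]O` and take stock of what hangs on the reacting atoms. N5 carries a formal positive charge and four substituents: a carbonyl carbon that also bears an amino group, a hydroxyl group, the oxide O8 with its formal negative charge, and the methylene carbon C9. C9 in turn bears a hydroxyl group of its own. Now look at the product `NC(=O)[N:5](O)[O:8][CH2:9]O`. What has changed? C9-N5 breaks and C9-O8 forms, while the bond between N5 and O8 is drawn on both sides. The formal charges are gone in the product. Three atoms are involved, N5, O8 and C9, and they make a ring of three atoms at the saddle point.

What would you say about that saddle point from the drawing alone? A forecaster who saw only the structures pictured C9 bridging the nitrogen and the oxygen. The forecaster reasoned that the carbon should give up its bond to the nitrogen readily, while the oxygen would be approached only gradually. It therefore expected the breaking bond to be stretched beyond what the forming bond had closed, and it expected the breaking bond to be further along in bond order.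

How long are the two bonds in the triangle? The calculation gives lengths of 2.10 Å for C9-O8 and 2.03 Å for C9-N5 at the transition state. For the forming bond, the forecast of 1.95 Å for C9-O8 came out 0.15 Å too short, which counts as a hit. For the breaking bond, the forecast of 2.05 Å for C9-N5 came out 0.02 Å too long, which counts as a hit. The guess that the breaking bond would be the longer of the two does not hold, though: C9-O8 is longer than C9-N5.

Lengths are one thing; how far has each bond come? A word on the yardstick: the charges are IAO charges and the bond orders are of Wiberg's kind, in the IAO basis, at B3LYP-D3(BJ)/def2-SVP on the data set's geometries. The calculation gives a bond order of 0.26 for C9-O8 at the transition state and a bond order of 0.29 for C9-N5. On how far each has come: C9-O8 stands at 24% of its change in bond order, and C9-N5 stands at 67% of its change in bond order. On which of the two is further along: the blind forecast that C9-N5 would be further along than C9-O8 at the transition state holds: C9-N5 is further along than C9-O8 at the transition state. Where does that place the saddle point between the two sides? By the calculation, on average the two forming and breaking bonds stand at 46% of their change in bond order at the transition state, and the transition state is central.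

Where does the charge sit in this triangle? The calculation puts -0.60 e on O8 at the transition state, with 0.17 e on C9 and 0.12 e on N5.

Now the height. The forecaster argued that a migration through such a bridging triangle should be costly. It thought that the hydroxyl group on C9 could feed electron density to the migrating carbon, and that this would make the climb easier than for a plain alkyl group. The forecaster held that the carbonyl group would draw density from the nitrogen and would make it a better partner to depart from.

Before any energy, the convention: energies are given in electronic energy at B3LYP-D3/TZVP in the gas phase, unless something else is named, and a barrier is counted from the reactant as the data set optimised it on its own. The energies are the RGD1 data set's own, at B3LYP-D3/TZVP; the set assigned the saddle point to this reaction with a trained classifier and reports no path followed from it at a DFT level; bond orders and charges are ours, at B3LYP-D3(BJ)/def2-SVP on the data set's geometries. How high is the climb? The calculation gives a 54.3 kcal/mol barrier in electronic energy at B3LYP-D3/TZVP in the gas phase (above the reactant as the data set optimised it on its own). Against that figure, the blind forecast of 33.0 kcal/mol for the barrier in electronic energy at B3LYP-D3/TZVP in the gas phase (above the reactant as the data set optimised it on its own) came out 21.3 kcal/mol too low.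

How do the two sides compare? The calculation gives a reaction energy of -8.6 kcal/mol in electronic energy at B3LYP-D3/TZVP in the gas phase (between the molecules of the two sides, each as the data set optimised it on its own). And the way back, from the product to the same triangle? There the calculation gives a reverse barrier of 62.9 kcal/mol in electronic energy at B3LYP-D3/TZVP in the gas phase (above the product as the data set optimised it on its own).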